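`Cl[C:3]#[N+:2][O-:6].COC[C:7](C(=O)OC)=[CH2:4]`

The ring of atoms in which the bonds change is made of C3, N2, O6, C7 and C4, as the labels of the reaction mark them: `Cl[C:3]#[N+:2][O-:6].COC[C:7](C(=O)OC)=[CH2:4]>>COC[C@@:7]1(C(=O)OC)[O:6][N:2]=[C:3](Cl)[CH2:4]1`. The step drawn here, read from left to right, is a 1,3-dipolar cycloaddition of a nitrile oxide to an alkene.

The left side has two molecules. The nitrile oxide, `Cl[C:3]#[N+:2][O-:6]`, has a triple bond C3-N2, a formal positive charge on N2, a formal negative charge on O6, and a chlorine atom on C3. The alkene, `COC[C:7](C(=O)OC)=[CH2:4]`, has its double bond C4-C7 between a methylene end, C4, and C7, which bears a methoxymethyl group and a methyl ester group. The right side has one molecule, `COC[C@@:7]1(C(=O)OC)[O:6][N:2]=[C:3](Cl)[CH2:4]1`, a five-membered ring containing oxygen and nitrogen, with no formal charges. Two bonds are new there: C3-C4 forms between the carbon of the nitrile oxide and the methylene end, and O6-C7 forms between the oxygen of the nitrile oxide and the substituted alkene carbon. C3-N2 drops to a double bond, and C4-C7 drops to a single bond. C7 carries no stereochemistry on the left side; on the right side it is a stereocentre, and the product is drawn as a single enantiomer.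

A reaction energy here is the product side's energy less the reactant side's, taken between the separate, relaxed molecules of the two sides; everything here is at B3LYP-D3(BJ)/def2-SVP in the gas phase, the geometries and harmonic frequencies too; in this class two molecules become one; free energies are for ideal gases at 298.15 K, each species at 1 atm. This step's reaction energy: -52.8 kcal/mol in electronic energy, -34.8 kcal/mol in free energy; the correction is +18.0 kcal/mol. +15.9 kcal/mol is the entropy term by itself: two freely moving molecules have become one, which trades translation and rotation for vibration; the remaining +2.1 kcal/mol of the correction comes from zero-point energy and thermal enthalpy. Leaving the class aside and counting all 22,021 computed steps in which two molecules become one, none larger than 28 non-hydrogen atoms, the median correction is +18.1 kcal/mol, four in five from +16.1 kcal/mol to +19.7 kcal/mol; where no class is known, add 18.1 kcal/mol to the electronic reaction energy and keep a margin of 2.0 kcal/mol. That count is mostly of cycloadditions, though, and a whole class of any kind can lie outside its margin, often at about 15 kcal/mol. In this class by itself 1,539 steps are counted: a median correction of +17.3 kcal/mol, with four in five from +15.4 kcal/mol to +18.5 kcal/mol; the step told here stands inside that range. The finer rule puts the reaction energy in free energy of a further step of the class at its electronic reaction energy plus 17.3 kcal/mol, margin 1.9 kcal/mol (how far that range reaches from its median); such a margin covers the correction alone and says nothing of how accurate either reaction energy is. Here the rule by the count of molecules yields -34.7 kcal/mol and the calculation -34.8 kcal/mol: a gap of 0.1 kcal/mol, inside that rule's margin of 2.0 kcal/mol. The class's rule on this step: -52.8 kcal/mol plus 17.3 kcal/mol gives -35.5 kcal/mol, 0.7 kcal/mol from the computed -34.8 kcal/mol, inside the class's margin of 1.9 kcal/mol; here the coarser rule comes nearer. On the same geometries the more reliable ωB97M-V/def2-TZVP gives this step an electronic reaction energy of -60.3 kcal/mol.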